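The forecaster could see the structures of this step, the bonds that change, the level and the medium, and it could see no number of the calculation. The reaction is `C(C[N:9]([C@H]1CC[C@H](n2c(C)nc3cc(C)ccc23)CC1)[C@@H]1Cc2ccc(Cl)cc2C1)C[CH2:4][Br:8]>>c12nc(n([C@H]3CC[C@@H](CC3)[N+:9]3([C@H]4Cc5c(ccc(c5)Cl)C4)CCC[CH2:4]3)c2ccc(c1)C)C.[Br-:8]`. What happens here is a displacement of bromide by an amine of the same chain, which closes a ring. In the reactant N9 is a neutral nitrogen with three carbon groups, and one of them is the chain of four carbons that ends in C4 and Br8. N9-C4 forms and C4-Br8 breaks. The product has a five-membered ring around a positively charged nitrogen, and the other product is bromide.

The forecaster reasoned that turning a neutral molecule into an ion pair in the gas phase would raise the barrier. It argued that the short tether should bend the approach at C4 away from a straight line and add to the cost. It reasoned that the two secondary carbons on N9 would also hinder the fourth bond at nitrogen. Other features were expected to work in the opposite direction. The forecaster thought that holding nitrogen and carbon on one tether should help the electronic barrier. A primary C4, a good donor nitrogen and a good leaving group should ease the step as well. The forecaster argued that the large framework should absorb some of the charge. Nearby hydrogens might offer the departing bromide weak contacts. The forecaster concluded that the barrier should stay below that of small amine systems in the gas phase. It expected C4-Br8 to stand beyond its normal length at the transition state. N9-C4 should stand longer there than in the product.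

OrbMol v2 (a neural network potential) provided coordinates and energies. Gas-phase electronic energy is meant, counted from the minimum at the start of the path. The calculation yields a barrier that comes to 28.1 kcal/mol. The blind guess of 23.0 kcal/mol for the barrier proved 5.1 kcal/mol too low. This step carries a -0.9 kcal/mol reaction energy between the two end minima, the products staying together as an ion pair. One initial conformer stands behind the barrier.

Now the bonds themselves. The Wiberg bond orders come from GFN2-xTB. The saddle point has N9-C4 with a bond order of 0.36 at the saddle and C4-Br8 with a bond order of 0.51. The breaking bond appears in the optimised structures with C4-Br8 measuring 1.95 Å at the path's reactant end and C4-Br8 measuring 2.55 Å at the transition state. The forecast of 2.55 Å for C4-Br8 came out right to the printed digit. The forming bond comes out with N9-C4 of length 2.00 Å in the transition structure and N9-C4 measuring 1.53 Å in the path's last minimum. The blind guess of 2.05 Å for N9-C4 in the transition state lay 0.05 Å too long. The potential was trained to match ωB97M-V in def2-TZVPD.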